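At the reactant end of the path, before any bond has started to change, stand two intact ketenes, and the step as a whole reads `C[CH:8]=[C:4]=O.BrC=[C:3]=[O:9]>>C[C@H:8]1[C:4](=O)[O:9]/[C:3]1=C/Br`. The step drawn here, read from left to right, is a [2+2] cycloaddition of two ketenes to a 4-alkylidene beta-lactone (the diketene type). One partner, `C[CH:8]=[C:4]=O`, is methylketene. Its terminal carbon C8 carries a methyl group and one hydrogen, and a double bond joins it to the central carbon C4. C4 carries, besides C8, a doubly bonded oxygen that has no label. The other partner, `BrC=[C:3]=[O:9]`, is bromoketene. Its central carbon is C3, doubly bonded to O9 on one side and, on the other, to an unlabelled carbon that carries bromine and one hydrogen. The methyl group therefore stands directly on a reacting atom, C8, while the bromine stands on the carbon next to the reacting atom C3. C4, C3 and O9 carry no substituent of their own.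

Two new bonds join the two molecules. C8-C3 forms between the substituted terminal carbon of methylketene and the central carbon of bromoketene. C4-O9 forms between the central carbon of methylketene and the oxygen of bromoketene. C8-C4 drops to a single bond, and C3-O9 drops to a single bond. These two atom pairs stay joined in the product, so the drawn structures show no bond breaking outright. The product is `C[C@H:8]1[C:4](=O)[O:9]/[C:3]1=C/Br`. It holds a four-membered ring. Going round it, one meets C8, C4, O9 and C3, and then C8 again. C8 keeps its methyl group and its hydrogen and is drawn as a stereocentre. C4 keeps its doubly bonded oxygen and now also carries O9, which makes the ring an ester. C3 keeps its double bond to the bromine-bearing carbon, which now stands outside the ring. The path runs from its saddle point down to this product on one side and down to the two associated ketenes on the other.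

A bond's progress is the share made of its change in Wiberg bond order from end to end of the path; the energies, electronic, in the gas phase, at B3LYP-D3(BJ)/def2-SVP, count from the complex of the two partners. 19.4 kcal/mol is the barrier, -30.3 kcal/mol the reaction energy. The saddle point has C8-C3 at 1.77 Å (bond order 0.60) and C4-O9 at 2.44 Å (bond order 0.11). On the mean the two forming bonds have come 36% of their way at the saddle point; the 251 steps of its class computed alike show a median of 33%, eight of ten between 26% and 44%: this step lies inside that span. Of these steps the half with a reaction energy of -30.8 kcal/mol or under has its saddle points at a median of 28%, the other half at 39%: in this class the bonds have come less far at the saddle points of the more downhill steps; this step is of the less downhill half. From class to class: of the 87 classes computed alike, the third whose median reaction energies are the most downhill (-107.9 kcal/mol to -31.5 kcal/mol) has its classes' saddle points at a median of 27%, the middle third 39%, the third at the uphill end (-9.5 kcal/mol to +39.7 kcal/mol) 51%; this step's class, at -30.8 kcal/mol, is of the middle third; for related steps textbooks know this direction, the more downhill the earlier the saddle point, as the Hammond postulate. Of every 100 steps of this step's class 97 have the bond in C8-C3's place further along at the saddle point, 0 the one in C4-O9's place, and in 3 the two are level or no call can be made; in this step C8-C3 is the further along. Within 11 points of the median of this step's class: there lie eight of ten or more of its steps, and so much a next step of the class has to allow for; less far the more downhill that next step is.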